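Look at what sits on the reacting atoms in this pair: `COC(=O)[C:2](C#N)=[N+:8]=[N-:1].C[CH:4]=[CH2:3]>>COC(=O)[C@@:2]1(C#N)[N:8]=[N:1][CH2:3][C@@H:4]1C`. The step drawn here, read from left to right, is a 1,3-dipolar cycloaddition of a diazo compound to an alkene. Start with the left-hand molecule, `COC(=O)[C:2](C#N)=[N+:8]=[N-:1]`. What does C2 carry? It carries two groups, a methyl ester group and a cyano group, and a double bond to N8. N8 is the middle nitrogen, with a formal positive charge, and N1 is the terminal nitrogen, with a formal negative charge. So you have a chain of three atoms, C2, N8 and N1, and none of them bears a hydrogen.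

Now the partner, `[CH2:3]=[CH:4]C`, which is propene. Its double bond joins C4 and C3. C4 bears the methyl group and one hydrogen, and C3 is the methylene end with its two hydrogens.

Which bonds must change? Two new bonds form. C2-C4 joins the carbon with the ester and cyano groups to the carbon with the methyl group, and N1-C3 joins the terminal nitrogen to the methylene end. C2-N8 drops to a single bond, and C4-C3 drops to a single bond.

What do the reacting atoms look like at the saddle point? In the calculation they form a ring of five atoms there, and the ester carbonyl group is s-trans to the reacting C2-N8 double bond.

And what is new in the product, `COC(=O)[C@@:2]1(C#N)[N:8]=[N:1][CH2:3][C@@H:4]1C`? You now have a five-membered ring of C2, C4, C3, N1 and N8, with a double bond between the two nitrogens and the formal charges gone. C2 and C4 are stereocentres as drawn.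

Barriers from the separated molecules, in electronic energy, in the gas phase, on geometries optimised at B3LYP-D3(BJ)/def2-SVP. From B3LYP-D3(BJ)/def2-SVP to B3LYP-D3(BJ)/def2-TZVP this step's barrier goes from 15.6 kcal/mol to 18.7 kcal/mol: by +3.1 kcal/mol. That move has a median of +2.9 kcal/mol in its class (633 steps computed alike) and runs from +2.1 kcal/mol to +4.3 kcal/mol in eight of ten: this step lies inside that span. For a next step of this class computed alike: add the class's median to the barrier at B3LYP-D3(BJ)/def2-SVP and allow for 1.4 kcal/mol: so near the sum came to the barrier at B3LYP-D3(BJ)/def2-TZVP in eight of ten or more of these steps. For this step the sum is 18.5 kcal/mol and the barrier at B3LYP-D3(BJ)/def2-TZVP 18.7 kcal/mol: 0.2 kcal/mol apart, within the allowance.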